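`N#Cc1ccc([C@@:8]2(C(F)(F)F)[CH2:5][C:6](=O)[O:3]2)cc1>>N#Cc1ccc([C:8](C(F)(F)F)=[O:3])cc1.O=[C:6]=[CH2:5]`

`CC(=O)OC[C@:8]1(C(F)(F)F)[CH2:5][C:6](=O)[O:3]1>>CC(=O)OC[C:8](C(F)(F)F)=[O:3].O=[C:6]=[CH2:5]`

Read from left to right, both reactions drawn here are of one class: each is a [2+2] cycloreversion of a beta-lactone to a ketene and a carbonyl compound.

The single change between the two structures is the group on C8: the 4-cyanophenyl member carries a 4-cyanophenyl group there, and the acetoxymethyl member carries an acetoxymethyl group. The rest of the starting material is the same in both drawings. It is a four-membered ring of C8, C5, C6 and O3. C8 is the ring carbon that holds the trifluoromethyl group and the varied group, C5 is a methylene, C6 is the lactone carbonyl carbon with its oxygen outside the ring, and O3 is the ring oxygen, joined to both C6 and C8.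

In both reactions two ring bonds break, C5-C8 and O3-C6, and the ring comes apart into two molecules. C5-C6 rises to a double bond, and C8-O3 rises to a double bond. The varied group stands directly on C8, one end of the breaking bond C5-C8, and it stays on that carbon. In the 4-cyanophenyl member, a benzene ring is attached to C8 through one ring carbon, and the cyano group sits on the ring carbon opposite. In the acetoxymethyl member, a methylene is attached to C8, and its oxygen carries an acetyl group, which makes an ester.

C5 and C6 leave as ketene, the same molecule from both reactions. C8 and O3 become a ketone carbonyl, flanked by the trifluoromethyl group and the varied group.

For either member a barrier is the height above the reactant at its lowest located minimum; every barrier below is computed at B3LYP-D3(BJ)/def2-SVP in the gas phase; which barrier is the lower is said only for gaps over 1.0 kcal/mol; both kinds of energy rest on the geometries computed at B3LYP-D3(BJ)/def2-SVP, and the harmonic frequencies are computed there too; the zero-point-corrected energy is the electronic energy plus the zero-point energy of the harmonic vibrations.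

In electronic energy the calculation gives 52.9 kcal/mol for the 4-cyanophenyl member and 54.5 kcal/mol for the acetoxymethyl member: the two lie 1.6 kcal/mol apart, and the 4-cyanophenyl member has the lower barrier.

In the zero-point-corrected energy, the 4-cyanophenyl member has a barrier of 50.1 kcal/mol and the acetoxymethyl member one of 51.4 kcal/mol; the gap is 1.3 kcal/mol, and the lower barrier is the 4-cyanophenyl member's.

Between electronic energy and the zero-point-corrected energy the two barriers move by -2.8 kcal/mol (the 4-cyanophenyl member) and -3.1 kcal/mol (the acetoxymethyl member); the gap between the two, counted as the acetoxymethyl member's barrier less the 4-cyanophenyl member's, changes from +1.6 kcal/mol to +1.3 kcal/mol, by 0.3 kcal/mol.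

For the 170 pairs counted in this class, which 138 reactions make up, 3.0 kcal/mol is the median size of a barrier's move and 0.2 kcal/mol that of a gap's; eight of ten gaps move by 0.5 kcal/mol or less; among the 129 pairs with a called gap in electronic energy the order is the same in the zero-point-corrected energy for 124, the other way round for none and too close to call for 5; this pair is one of those counted.

As for a further pair of this class, the gap in electronic energy carries over to the zero-point-corrected energy as it is, within 0.5 kcal/mol in eight cases of ten; the barriers themselves move at least twice as far: 3.0 kcal/mol in the median against 0.2 kcal/mol; what is counted is what the change of the kind of energy does to a pair's gap, not the error of the harmonic treatment.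

This pair's gap moves by 0.3 kcal/mol, within the allowance of 0.5 kcal/mol; the order of the two holds, with the 4-cyanophenyl member the lower in electronic energy as in the zero-point-corrected energy.

How often such an estimate holds was counted on some computed cases of the class; for further cases it may hold less often.

Outside that comparison, on the same geometries, the more reliable ωB97M-V/def2-TZVP gives electronic barriers of 57.7 kcal/mol for the 4-cyanophenyl member and 54.3 kcal/mol for the acetoxymethyl member. By those values the acetoxymethyl member has the lower barrier, the reverse of the order found above. With zero-point energy, by the same corrections as above, they become 54.9 kcal/mol for the 4-cyanophenyl member and 51.2 kcal/mol for the acetoxymethyl member, so there the acetoxymethyl member has the lower barrier, the reverse of the order found above.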